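`CC1(C2CC2)C[C:4](=[O+:7][O-:3])C1`

C4-O3 is the one bond that has to be made in `CC1(C2CC2)C[C:4](=[O+:7][O-:3])C1>>CC1(C2CC2)C[C:4]2(C1)[O:7][O:3]2`, and none has to be broken outright. C4-O7 drops to a single bond. O7 stays bonded to O3 on both sides of the arrow, and the two sides hold the same atoms.

On the left, C4 carries a double bond to O7, which bears a formal positive charge, and O3 is a terminal oxygen with a formal negative charge. C4 has three neighbours there, and O3 has O7 as its sole neighbour. On the right, both formal charges are gone, C4 has four neighbours, and O3 is bonded to both C4 and O7. As drawn, from left to right, this step is a closure of a carbonyl oxide to a dioxirane.

The reactant has a four-membered carbon ring. One ring carbon bears a methyl group and a cyclopropyl group. Across the ring from that carbon stands C4, with a methylene group on either side. The product keeps the four-membered ring and adds a three-membered ring of one carbon and two oxygens, the two rings sharing a single carbon atom.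

The climb and the new bond need a common footing. Unless something else is named, an energy here is an electronic energy at B3LYP-D3(BJ)/def2-SVP in the gas phase and a barrier is counted from the minimum at the reactant end of the path. By bond order is meant the Wiberg bond order in the IAO basis. Along the path the bonds change in one stage.

Where does the transition state lie? The transition state lies at 7% of the stretch of the path in which the bonds change.

How far has the bond change come at that saddle point? Judged by how far the bond change has come at the transition state, 11% (under 40% early, over 60% late), the transition state is early; the per cent of the stretch says where it lies on the way, which is another measure.

How high is the climb to it? The calculation gives a barrier of 20.4 kcal/mol above the minimum at the reactant end of the path, in electronic energy at B3LYP-D3(BJ)/def2-SVP in the gas phase. Beside it stands a barrier of 17.8 kcal/mol above the minimum at the reactant end of the path, in electronic energy at ωB97M-V/def2-TZVP//B3LYP-D3(BJ)/def2-SVP in the gas phase.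

How far apart do C4 and O3 stand along the stretch? The point at 28% of the stretch of the path in which the bonds change has an electronic energy at B3LYP-D3(BJ)/def2-SVP in the gas phase of 18.4 kcal/mol above the minimum at the reactant end of the path, with 1.88 Å for C4-O3 (bond order 0.51).

Where is the midway mark of C4-O3? C4-O3 is half changed at 40% of the stretch of the path in which the bonds change.

Look then at C4-O3 again. The point at 93% of the stretch of the path in which the bonds change has an electronic energy at B3LYP-D3(BJ)/def2-SVP in the gas phase of 6.9 kcal/mol below the minimum at the reactant end of the path, with 1.49 Å for C4-O3 (bond order 0.88).

The path goes on beyond the point at 93% of that stretch: the energy there is still 14.3 kcal/mol above the minimum at the product end of the path. The step has a reaction energy of -21.2 kcal/mol between the minima at the two ends of the path, in electronic energy at B3LYP-D3(BJ)/def2-SVP in the gas phase.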